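Which of the two molecules pays for this step? The step as drawn is `Cl[Si:6]Cl.CC[SiH3:2]>>CC[SiH2:2][SiH:6](Cl)Cl`. The step drawn here, read from left to right, is an insertion of a silylene into the Si-H bond of a hydrosilane. The silylene in this step bears two chlorine atoms on its silicon. Partner A is `Cl[Si:6]Cl`, which bears Si6, and partner B is `CC[SiH3:2]`, which bears Si2 and H2.

Si2 carries the ethyl group and two other hydrogens beside H2. Si6-Si2 forms, Si6-H2 forms, and Si2-H2 breaks, all in the same step. The product keeps the ethyl group on Si2 and has the two chlorines and the former H2 on Si6. That leaves plain questions. How long are these bonds at the saddle point? How far has each one come by then? How high is the climb, and where does the step end?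

At the saddle point the optimised structure has lengths of 2.41 Å for Si6-Si2 and 1.69 Å for Si6-H2 and 1.76 Å for Si2-H2 at the transition state. The two ends of the path give the yardstick, with Si6-Si2 measuring 2.34 Å and Si6-H2 measuring 1.49 Å at the product end of the path, and Si2-H2 measuring 1.53 Å at the reactant end of the path. To put a figure on how far each bond has come, one convention is needed: by bond order is meant the Wiberg bond order in the IAO basis, at B3LYP-D3(BJ)/def2-SVP. On that scale, Si6-Si2 has covered 66% of the way to its product bond order at the transition state, and Si6-H2 has covered 60% of the way to its product bond order. Si2-H2 has covered 58% of the way to its product bond order.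

Where between reactant and product does the saddle point lie? The three forming and breaking bonds have made 61% of their change in bond order on average, and this is a late transition state. Does the path pause anywhere on the way? Along the path the bonds change in one stage.

Now the energy of getting there. Unless something else is named, barriers are counted from the separated molecules and given in electronic energy, in the gas phase, at ωB97M-V/def2-TZVP//B3LYP-D3(BJ)/def2-SVP. For this step the calculation gives a 16.5 kcal/mol barrier at ωB97M-V/def2-TZVP//B3LYP-D3(BJ)/def2-SVP in the gas phase, in electronic energy, above the separated molecules.

Which molecule pays, then? What does it spend to bend into its shape at the saddle point? The electronic distortion energy of partner A at B3LYP-D3(BJ)/def2-SVP in the gas phase, 0.7 kcal/mol, is smaller than that of partner B, 27.1 kcal/mol. In the full account, the 0.7 kcal/mol of electronic energy to distort partner A, the 27.1 kcal/mol of electronic energy to distort partner B and the electronic interaction energy of -10.8 kcal/mol between them add up to the barrier of 17.0 kcal/mol in electronic energy above the separated molecules at B3LYP-D3(BJ)/def2-SVP in the gas phase.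

Which pair of frontier orbitals lies closer in energy? The gap from the HOMO of partner A to the LUMO of partner B at B3LYP-D3(BJ)/def2-SVP, 8.4 eV, is larger than the gap from the HOMO of partner B to the LUMO of partner A at B3LYP-D3(BJ)/def2-SVP, 5.3 eV.

Past the saddle point, where does the step finish? The whole step comes to a -32.5 kcal/mol reaction energy at ωB97M-V/def2-TZVP//B3LYP-D3(BJ)/def2-SVP in the gas phase, in electronic energy, between the separate, relaxed molecules of the two sides.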